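The step `F[C:9]([CH:1]=[CH2:7])=[CH2:4].C[C:2]#[C:6]C#N>>C[C:2]1=[C:6](C#N)[CH2:7][CH:1]=[C:9](F)[CH2:4]1` has to make two bonds, C7-C6 and C4-C2. As drawn, from left to right, this step is a Diels-Alder reaction with an alkyne as the dienophile. In the drawn structures, C4, C9, C1 and C7 form the open chain of `[CH2:7]=[CH:1][C:9](=[CH2:4])F`, with fluorine on C9, while C2 and C6 are the triple-bonded carbons of `C[C:2]#[C:6]C#N`, with a methyl group on C2 and the cyano group on C6. The new bonds join the chain ends to the alkyne carbons: C4 to the methyl-bearing C2, and C7 to the cyano-bearing C6. C1-C9 rises to a double bond, C7-C1 and C9-C4 drop to single bonds, and C6-C2 drops to a double bond. The product `CC1=C(C#N)CC=C(F)C1` holds a six-membered ring that contains both new bonds.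

The drawings give the bonds and leave the height of the climb open. How high is the saddle point between the two ends, and from where is that height measured? How far does the answer move with the starting point of the count, with the method and with the surrounding medium?

For the energies, the level is ωB97M-V/def2-TZVP//B3LYP-D3(BJ)/def2-SVP in the gas phase, the energies are given in electronic energy and a barrier is counted from the separated molecules, unless something else is named. The step faces a barrier of 23.8 kcal/mol in electronic energy above the separated molecules at ωB97M-V/def2-TZVP//B3LYP-D3(BJ)/def2-SVP in the gas phase. The reactant end of the path is a minimum of its own, the complex of the two partners. The same saddle point also carries a barrier of 25.3 kcal/mol in electronic energy above the complex of the two partners at ωB97M-V/def2-TZVP//B3LYP-D3(BJ)/def2-SVP in the gas phase. The gap between the two starting points can also be read on the method that produced the geometries. Counted from the complex of the two partners the barrier in electronic energy at B3LYP-D3(BJ)/def2-SVP in the gas phase is 2.6 kcal/mol higher than counted from the separated molecules. The depth of the complex is no sharp number here: in a double-zeta basis close partners borrow each other's basis functions, and that lowers both the complex and the transition state by a few kcal/mol against the separated molecules.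

Now the method changes while the structures stay in place. Keeping the structures of the saddle point and of the minima on both sides as B3LYP-D3(BJ)/def2-SVP gave them, the barrier in electronic energy above the separated molecules in the gas phase is 18.5 kcal/mol at B3LYP-D3(BJ)/def2-SVP, 25.3 kcal/mol at B3LYP/6-31G(d), 16.9 kcal/mol at PBE0-D3(BJ)/def2-SVP, 22.3 kcal/mol at ωB97X-D/def2-SVP and 23.8 kcal/mol at ωB97M-V/def2-TZVP. The shifts come one at a time. To begin with, set against B3LYP-D3(BJ)/def2-SVP, B3LYP/6-31G(d)//B3LYP-D3(BJ)/def2-SVP raises the barrier, counted from the separated molecules, by 6.8 kcal/mol; both barriers are in electronic energy in the gas phase. Next, set against B3LYP-D3(BJ)/def2-SVP, PBE0-D3(BJ)/def2-SVP//B3LYP-D3(BJ)/def2-SVP lowers the barrier, counted from the separated molecules, by 1.6 kcal/mol; both barriers are in electronic energy in the gas phase. The third comparison runs the same way: set against B3LYP-D3(BJ)/def2-SVP, ωB97X-D/def2-SVP//B3LYP-D3(BJ)/def2-SVP raises the barrier, counted from the separated molecules, by 3.8 kcal/mol; both barriers are in electronic energy in the gas phase.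

The medium is the last thing to vary, and this comparison stays on the method of the geometries. At B3LYP-D3(BJ)/def2-SVP, in electronic energy, a conductor-like polarizable continuum model of acetonitrile in place of the gas phase moves the barrier, counted from the separated molecules, by 0.4 kcal/mol: the two values count as about the same. Likewise, at B3LYP-D3(BJ)/def2-SVP, in electronic energy, the SMD (solvation model based on density) continuum model of acetonitrile in place of the gas phase moves the barrier, counted from the separated molecules, by 0.7 kcal/mol: the two values count as about the same. For the other solvent, at B3LYP-D3(BJ)/def2-SVP, in electronic energy, a conductor-like polarizable continuum model of toluene in place of the gas phase moves the barrier, counted from the separated molecules, by 0.2 kcal/mol: the two values count as about the same. In the same comparison, at B3LYP-D3(BJ)/def2-SVP, in electronic energy, the SMD (solvation model based on density) continuum model of toluene in place of the gas phase moves the barrier, counted from the separated molecules, by 0.1 kcal/mol: the two values count as about the same.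

All of this concerns the climb. Where does the step lead? The step ends with a -60.2 kcal/mol reaction energy in electronic energy between the minima at the two ends of the path at B3LYP-D3(BJ)/def2-SVP in the gas phase. The path closes with a -62.7 kcal/mol reaction energy in electronic energy between the minima at the two ends of the path at ωB97M-V/def2-TZVP//B3LYP-D3(BJ)/def2-SVP in the gas phase.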